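`CCC[c:11]1[n:5][n:7][cH:1][n:4][n:10]1.C[C:6]#[CH:9]>>CCC[C@:11]12[N:5]=[N:7][C@H:1]([N:4]=[N:10]1)[CH:9]=[C:6]2C`

`Br[c:11]1[n:5][n:7][cH:1][n:4][n:10]1.C[C:6]#[CH:9]>>C[C:6]1=[CH:9][C@H:1]2[N:7]=[N:5][C@:11]1(Br)[N:10]=[N:4]2`

The two reactions drawn here belong to one class: read from left to right, each is a Diels-Alder reaction of an azine with an alkyne.

Single change to keep in mind: the propyl member has a propyl group on C11, and the bromo member has a bromine atom on that same carbon. Everything else in the drawing is shared. The azine is a tetrazine, a six-membered ring running C11, N5, N7, C1, N4, N10, with a hydrogen on C1. Its two carbons stand opposite each other, and each has two ring nitrogens as neighbours. The alkyne is propyne: C6 carries a methyl group and C9 carries a hydrogen.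

For both members, two bonds form, C11-C6 and C1-C9, and no bond is drawn as breaking. In the ring, C11-N5, C11-N10, N7-C1 and N4-C1 each drop to a single bond, while N5-N7 and N10-N4 each rise to a double bond. C6-C9 drops to a double bond. The varied group sits directly on C11, an atom that gains a bond. Each product is a bridged bicycle: C11 and C1 are the bridgeheads, joined by three two-atom bridges, N5-N7, N10-N4 and C6-C9, each of them a double bond. C11 keeps its group and C1 keeps its hydrogen.

All barriers here are electronic energies in the gas phase; a barrier means, for both members, the height above the separated molecules; each structure is the one optimised at B3LYP-D3(BJ)/def2-SVP, whatever the level of its energy; no lower barrier is named where the two lie within 1.0 kcal/mol.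

The propyl member comes to a barrier of 18.9 kcal/mol at M06-2X/def2-TZVP, the bromo member to one of 17.8 kcal/mol, a gap of 1.1 kcal/mol with the bromo member as the lower.

The propyl member's barrier stands at 19.1 kcal/mol and the bromo member's at 18.0 kcal/mol at ωB97M-V/def2-TZVP: the two lie 1.1 kcal/mol apart, and the bromo member has the lower barrier.

The propyl member's barrier moves by +0.2 kcal/mol from M06-2X/def2-TZVP to ωB97M-V/def2-TZVP, the bromo member's by +0.2 kcal/mol; the gap, the bromo member's barrier less the propyl member's, stays at -1.1 kcal/mol: unchanged to the tenth.

For the 50 pairs counted in this class, which 50 reactions make up, a single barrier moves by a median of 0.2 kcal/mol, the gap of a pair by a median of 0.3 kcal/mol, signs left aside; eight of ten gaps stay within 0.5 kcal/mol; the order that is called at M06-2X/def2-TZVP, in 21 pairs, stands at ωB97M-V/def2-TZVP in 17, is turned round in none and is too close to call in 4; this pair is among those counted.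

With a further pair of the class in view, the estimate of the gap at ωB97M-V/def2-TZVP is the gap at M06-2X/def2-TZVP, to within 0.5 kcal/mol in eight cases of ten; a barrier's own median move, 0.2 kcal/mol, does not exceed a gap's 0.3 kcal/mol; the 0.5 kcal/mol comes from the spread of the gaps' moves and says nothing of the error of either level.

This pair's own move of the gap, 0.0 kcal/mol, lies within the 0.5 kcal/mol that covers eight cases of ten; the pair's order holds: the bromo member has the lower barrier at M06-2X/def2-TZVP and at ωB97M-V/def2-TZVP.

How often such an estimate holds was counted on some computed cases of the class; for further cases it may hold less often.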